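Student: Which bonds change when this molecule rearranges, and how far along its path does the saddle point lie compared with other steps of its kind?

Tutor: Two bonds have to change in `C[Si](C)(C)OC[CH2:9][N+:3]#[C-:6]>>C[Si](C)(C)OC[CH2:9][C:6]#[N:3]`: C9-C6 forms and C9-N3 breaks. As drawn, from left to right, this step is a rearrangement of an isocyanide to a nitrile.

Let us read the left-hand structure from its reacting end. C6 is the terminal carbon. It carries a formal negative charge and is bonded to one atom alone, N3. N3 carries a formal positive charge and has two neighbours, C6 through a triple bond and C9 through a single bond. C9 is a methylene carbon with two hydrogens. Its other neighbour is another methylene carbon, and that carbon is bonded to an oxygen. The oxygen is bonded in turn to a silicon atom carrying three methyl groups, so the far end of the chain is a trimethylsilyl ether.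

Now the right-hand structure. C9 is again a methylene carbon with two hydrogens, and its neighbour along the chain is the same carbon as on the left. The oxygen and the trimethylsilyl group are drawn just as they were. The difference lies on the other side of C9, where it is now bonded to C6. C6 has become the inner atom of the pair, with C9 on one side and N3 on the other. N3 is now the terminal atom, bonded to C6 alone, and the right-hand structure shows no formal charges.

The carbon-nitrogen triple bond is drawn in both structures, so the pair of atoms keeps its link and turns end for end on the chain. The reacting atoms are three: C9, N3 and C6. C6 and N3 carry no hydrogens in either structure. C9 carries its two hydrogens and the rest of the chain, and the oxygen is bonded to the carbon next to C9, one atom away from the reacting centre.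

Energies are electronic, at B3LYP-D3(BJ)/def2-SVP in the gas phase, counted from the minimum at the reactant end of the path; how far a bond has come means the share made of its change in Wiberg bond order between the path's two ends. 44.2 kcal/mol up to the saddle point, -20.3 kcal/mol from end to end of the path. The saddle point has C9-C6 at 1.81 Å (bond order 0.54) and C9-N3 at 1.87 Å (bond order 0.44). The 195 steps of its class, computed alike, have a median of 61% for how far the two forming and breaking bonds have come at the saddle point, and eight of ten lie between 53% and 62%; here it is 54% on the mean: this step lies at the lower edge of that span, within a point of its end. Its class beside two others computed alike, in the order of their median reaction energies; each gives that median and the median of how far the bonds have come at the saddle points: a diimide reduction of an alkyne, 67 steps: -89.5 kcal/mol, 15%; this step's class, 195 steps: -19.3 kcal/mol, 61%; a loss of carbon monoxide from a pyrrole-2,3-dione to an imidoylketene, 49 steps: +39.7 kcal/mol, 75%. A next step of this step's class has 8 points to allow for around the class's median: eight of ten or more of its steps keep within that. At the more reliable ωB97M-V/def2-TZVP the median reaction energy for the loss of carbon monoxide from a pyrrole-2,3-dione to an imidoylketene would be about +31 kcal/mol in place of +39.7 kcal/mol.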